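Student: Where along the path does the acid's hydroxyl oxygen change hands, and how high is the climb?

Let us begin with what is drawn. One partner is `[H]/[N:7]=[CH:8]\O`. Its nitrogen N7 carries a hydrogen and is doubly bonded to C8, and C8 bears a hydrogen and a hydroxyl group. The other partner is `C[C:3](=O)[OH:9]`. Its carbon C3 carries a methyl group, a doubly bonded oxygen and the hydroxyl oxygen O9. The product is `C[C:3](=O)[NH:7][CH:8](O)[OH:9]`, in which the acetyl group sits on nitrogen and C8 holds two hydroxyl groups. To get there, N7-C3 forms, C8-O9 forms, and C3-O9 breaks. The double bond C8-N7 drops to a single bond. The four atoms N7, C3, O9 and C8 make up a ring of four in the transition state.

What would one expect from these structures alone? The forecaster reasoned that the lone pair on N7 would attack C3 at the outset and build a tetrahedral carbon there. It reasoned that this attack would pull electron density out of the imine, so that C8 should become open to attack by oxygen. O9 was then expected to swing across to C8 while its old bond to C3 was still largely in place. The forecaster pictured the release of O9 from C3 as the closing event. The forecaster concluded that the oxygen migration and this rupture would fill the top of the path, so the transition state should lie close to the product. The path was expected to run in two stages over one transition state, an attack by nitrogen and then a migration of oxygen. For the height, the forecaster argued that a shift of heavy atoms around a ring of four should be costly.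

Now follow the path itself. Two conventions are needed: what follows is electronic energy at B3LYP-D3(BJ)/def2-SVP in the gas phase wherever nothing else is named, with each barrier counted from the complex of the two partners, and the bond orders are of Wiberg's kind, in the IAO basis. Look at the three distances where the bond changes open: 1% into the stretch of the path in which the bonds change, the electronic energy at B3LYP-D3(BJ)/def2-SVP in the gas phase stands at 17.1 kcal/mol above the complex of the two partners; N7-C3 is 2.29 Å long (bond order 0.07), C8-O9 is 2.52 Å long (0.01), C3-O9 is 1.39 Å long (1.00). Next, look for the top of the path. The calculation gives a 51.9 kcal/mol barrier in electronic energy above the complex of the two partners at B3LYP-D3(BJ)/def2-SVP in the gas phase. On the same geometries it gives a 51.6 kcal/mol barrier in electronic energy above the complex of the two partners at ωB97M-V/def2-TZVP//B3LYP-D3(BJ)/def2-SVP in the gas phase. On the height, the blind forecast of 39.0 kcal/mol for the barrier in electronic energy above the complex of the two partners at B3LYP-D3(BJ)/def2-SVP in the gas phase came out 12.9 kcal/mol too low. As for where this summit lies, the blind forecast that the transition state would be late does not hold: judged by how far the bond changes have come, the transition state is central.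

Do the two new bonds close side by side? The calculation finds that along the path C8-O9 lags behind N7-C3. On the two bonds to O9, the blind forecast that C8-O9 would change before C3-O9 along the path stays open: the calculation does not settle it. On the number of stages, the forecast that the path would run in two stages does not hold: the path has a single stage. What remains is to see where the same three distances stand at the product end: 99% into the stretch of the path in which the bonds change, the electronic energy at B3LYP-D3(BJ)/def2-SVP in the gas phase stands at 10.9 kcal/mol above the complex of the two partners; N7-C3 is 1.42 Å long (bond order 1.04), C8-O9 is 1.43 Å long (0.93), C3-O9 is 2.36 Å long (0.02).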